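`[Pd+:3]([c:2]1ccc2c(C(=O)C=CC2=O)c1N)(<-[OH:4][B-:1]([c:5]1ccc(F)cc1)(O)O)<-[P:6](C(C)(C)C)(C(C)(C)C)c1ccccc1-c1ccccc1`

The aminoquinone aryl group sits on Pd3 through C2. The fluorophenyl group sits on B1. I see the amino group on the ring carbon next to C2, and the fluorine on the ring carbon across from C5.

`[Pd+:3]([c:2]1ccc2c(C(=O)C=CC2=O)c1N)(<-[OH:4][B-:1]([c:5]1ccc(F)cc1)(O)O)<-[P:6](C(C)(C)C)(C(C)(C)C)c1ccccc1-c1ccccc1>>[Pd:3](<-[P:6](C(C)(C)C)(c1c(cccc1)-c1ccccc1)C(C)(C)C)([c:5]1ccc(cc1)F)(<-[OH:4][B:1](O)O)[c:2]1ccc2C(=O)C=CC(c2c1N)=O`

The step is an aryl transfer from boron to palladium (a transmetalation). C5 leaves B1 for Pd3. Pd3 carries biphenylyl di-tert-butylphosphine through P6. At the start C5 is bound to B1 and already reaches the fourth site on Pd3. I see O4 tying B1 to Pd3, and B1 also holds a pair of hydroxyl groups. At the far end of the arrow, Pd3 holds both aryl groups, P6 and O4, and B1 keeps its oxygens alone. The source of both geometries and energies is the neural network potential OrbMol v2.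

The forecaster took Pd3 for a cationic square-planar centre that needed little reorganisation, with O4 tethering boron to the metal and C5 already in position for a short transfer through a four-membered ring of Pd3, O4, B1 and C5. It reasoned that anionic boron held the fluoroaryl group loosely and that cationic palladium was a strong electrophile, and it therefore looked for a modest barrier. It placed the main cost in stretching C5-B1 while the ring tilted from a face-on contact to a true sigma bond. It counted the loss of charge separation between Pd3 and B1 as strongly favourable in the gas phase, along with a full metal-aryl bond replacing a weak contact and neutral boric acid left on O4. Against this it weighed C5 ending opposite the strongly donating P6 and O4 becoming a much weaker donor once boron was neutral, and it judged the step clearly exothermic, within limits. An easy, downhill step, it concluded, called for a fairly early saddle point. It therefore pictured the forming bond still longer than its final value and C5-B1 stretched but only partly broken.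

I take the energies first. The measure is gas-phase electronic energy, from the starting form, except where stated. I read a 9.7 kcal/mol barrier in electronic energy, and beside it stands a free energy barrier of 8.1 kcal/mol at 298 K (Grimme's treatment of low modes). The path was traced from one initial conformer. On the barrier in electronic energy the forecaster named 9.0 kcal/mol, which is 0.7 kcal/mol too low. Counted from the start, the final form is 2.8 kcal/mol lower in electronic energy. In free energy at 298 K the end lies at -5.0 kcal/mol against the start. The forecast of -18.0 kcal/mol for the end minus the start in electronic energy came out 15.2 kcal/mol too low. I also note a return barrier of 12.5 kcal/mol in electronic energy. The potential approximates ωB97M-V in def2-TZVPD.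

I turn to the bonds. At the top C5 stands opposite P6, and O4 opposite C2. At the outset Pd3-C5 is 2.32 Å, at the top 2.14 Å, at the finish 2.03 Å. For the forming bond at the transition state the guess came to 2.22 Å, 0.08 Å too long. C5-B1 is 1.66 Å at the outset and 2.00 Å at the top. For the breaking bond at the saddle point the forecast stood at 1.85 Å, 0.15 Å too short. B1-O4 comes to 1.46 Å at the top, against 1.54 Å at the outset and 1.39 Å at the finish. At the top Pd3-P6 reads 2.38 Å; it is 2.31 Å at the outset and 2.46 Å at the finish. At the outset the angle C2-Pd3-C5 is 97°, at the top 88°, at the finish 83°. Pd3-C2 is 1.98 Å at the outset, 1.99 Å at the top and 1.99 Å at the finish. My frame stays on this single step. Just this one step of the cycle was calculated.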